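How high is the barrier when a ruthenium hydride complex reduces an aryl ketone? The step joins an amino ketone and a ruthenium hydride complex: `Cc1cccc(NCC[C:6](c2cccc([N+](=O)[O-])c2)=[O:5])c1C.[RuH:3]1<-2<-3<-4<-5<-6(<-[NH2:1]CC[N]1S(=O)(=O)C)<-[cH]1[cH]6[cH]2[cH]5[cH]3[cH]14>>Cc1cccc(NCC[C@H:6](c2cccc([N+](=O)[O-])c2)[OH:5])c1C.[Ru:3]<-1<-2<-3<-4<-56(<-[cH]7[cH]1[cH]2[cH]5[cH]4[cH]37)[NH:1]CC[N]6S(C)(=O)=O`. In kind, the step is a transfer of two hydrogens, one from ruthenium and one from nitrogen, to a carbonyl group. An arrow in the drawing shows a ligand atom that lends electrons to the metal, and neighbouring carbons with arrows are held side-on as one unit. The ligands on Ru3 at the start include benzene and a mesylated ethylenediamine. Ru3 also carries the hydride H3, and N1, the diamine nitrogen bonded to Ru3, carries H1. The carbonyl carbon C6 is bonded to O5, to a phenyl ring with a nitro group in the meta position, and to an alkyl chain that ends in a dimethylanilino group. As drawn, C6-H3 and O5-H1 form, and Ru3-H3 and N1-H1 break. After the step the ketone has become an alcohol with a defined configuration at C6. The neural network potential OrbMol v2 gave the structures and energies. At the start and at the end the two drawn molecules lie together as one complex.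

The forecaster was given the drawing, the kind of step, the method and a note on the starting form, and no number. The forecaster judged H3 strongly hydridic, with the benzene ring and the anionic sulfonamide nitrogen feeding the metal, though it reasoned that the mesyl group withdrew some density and made H1 acidic enough to hold a firm hydrogen bond to O5 in the starting complex. It expected the meta nitro group to activate C6 by draining density from the carbonyl, and it treated the alkyl chain with its aniline end as a mild, remote donor. It reasoned that a contact between the hydrogens of the aryl ring and the aromatic cloud of the benzene ligand helped the saddle point a little, but it had the contact backwards: with such catalysts the hydrogens of the benzene ligand point at the aromatic cloud of the aryl ring. It expected a concerted but asynchronous transfer, with the hydride first and the proton following as O5 gained charge, over a low barrier from the bound minimum, the preformed hydrogen bond costing some stabilisation. It judged the saddle point fairly early, with the hydride still far from C6 and stretched only modestly from Ru3. It weighed the lost carbonyl conjugation and the unsaturated metal against the added donation from the amido nitrogen and a hydrogen bond from the alcohol, and it committed to a slightly uphill reaction energy.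

OrbMol v2 aims to copy ωB97M-V/def2-TZVPD, and a small network trained at that level on like steps corrected its electronic energies. Zero-point energy is not part of the electronic energies, and a hydrogen moves in this step. Numbers mean gas-phase electronic energy, counted from the starting form. The computation gives a barrier that comes to 16.1 kcal/mol. The start is one located arrangement of the partners, in one conformer, which need not be the lowest. Counted from the start, the final form is 6.9 kcal/mol higher. For the barrier the forecast stood at 9.0 kcal/mol, 7.1 kcal/mol too low. The forecast of 2.0 kcal/mol for the end minus the start lay 4.9 kcal/mol too low.

The geometry comes next. The hydride still bridges metal and carbon at the transition state, nearer to carbon, while the proton is on the move. On the hydride's side, C6-H3 comes to 1.21 Å at the transition state, and at the saddle point Ru3-H3 is 1.96 Å. For the proton, O5-H1 is 1.33 Å at the transition state, and at the saddle point N1-H1 is 1.18 Å. At the transition state Ru3-N1 reads 2.08 Å, and at the saddle point O5-C6 measures 1.33 Å. The angle Ru3-H3-C6 measures 145° at the saddle, and at the saddle point the angle N1-H1-O5 comes to 167°. The guess of 1.60 Å for C6-H3 in the transition structure turned out 0.39 Å too long, and the guess of 1.72 Å for Ru3-H3 at the transition state turned out 0.24 Å too short. In the arrangement computed, the aromatic ring on C6 faces the ring ligand of Ru3. No bond lengths are given for the start and the end, as too few were checked. The path runs through to the alcohol, and it is less sure that no ion pair, with the hydride alone moved, lies on the way behind a saddle point of its own.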